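On seeing `C(c1ccc(S(c2cc(cc(S(=O)(C)=O)c2)-c2cn(C)nc2)(=O)=O)s1)[NH2+:4][C@:11](Oc1ccccc1)([O-:7])OC(C)(C)C.[nH:8]1cccc[c:2]1=[O:6]>>O=S(c1cc(cc(c1)S(=O)(=O)c1ccc(C[NH:4][C@@:11](OC(C)(C)C)([OH:7])Oc2ccccc2)s1)-c1cnn(C)c1)(=O)C.c1[c:2]([n:8]ccc1)[OH:6]`, the forecaster thought of the pyridone as a bifunctional shuttle.

The step is a proton relay by way of 2-pyridone that turns a zwitterionic tetrahedral adduct into the neutral form.

What can be read off the drawing? In the substrate N4 carries H4 and a positive charge, and O7, on C11, carries a negative charge. In the pyridone N8 carries H8, and O6 is doubly bonded to C2. Two bonds form, O7-H8 and H4-O6, and two break, N4-H4 and N8-H8. In the products the former H8 sits on O7 and the former H4 sits on O6.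

How high should the barrier be? The forecaster judged charge separation across a single carbon very unfavourable. It reasoned that the oxyanion would be strongly basic and the ammonium a strong acid. The forecaster concluded that neutralising both charges would release a great deal of energy, even after the cost of tautomerising the pyridone. With such a driving force the transition state should be very early in energy. The barrier should then arise mainly from the geometric adjustment of the relay ring.

How far should each proton have moved at the transition state? The forecaster reasoned that the oxyanion would drive the event, so H8 should be roughly shared between N8 and O7. The forecaster argued that O6 would become strongly basic only once H8 had left the nitrogen, so N4-H4 should be only moderately stretched.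

Both geometries and energies were produced by OrbMol v2, which is a neural network potential. The zero is the starting minimum, with gas-phase electronic energy; at the reactant end the molecules lie together as a single complex.

How high is the barrier? The energy balance of the step is a -7.7 kcal/mol reaction energy, from the first minimum to the last, where the products stay together as one complex. For the saddle point the calculation shows a barrier of 4.0 kcal/mol. The blind guess of 2.5 kcal/mol for the barrier proved 1.5 kcal/mol too low. The barrier starts from a single arrangement and conformer of the partners, and a lower one may exist.

What do the bonds look like at the transition state? GFN2-xTB provided the Wiberg bond orders. The two bonds to the heavy atoms of the relay come first: the transition state has a bond order of 1.21 for C11-O7 at the saddle and a bond order of 1.32 for O6-C2.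

Next comes H8. The reactant side has N8-H8 at 1.04 Å at the path's reactant end. The transition state shows N8-H8 of length 1.11 Å at the transition state and a bond order of 0.67 for N8-H8. On the side of O7, the product has an O7-H8 separation of 0.99 Å at the end of the path. The optimised saddle point has a bond order of 0.21 for O7-H8 at the transition state and an O7-H8 distance of 1.44 Å in the transition state. The forecast of 1.30 Å for O7-H8 turned out 0.14 Å too short.

That leaves H4. The product has an H4-O6 distance of 0.99 Å at the product end of the path. The saddle point shows H4-O6 of length 1.19 Å at the transition state and a bond order of 0.45 for H4-O6. On the side of N4, the reactant has an N4-H4 distance of 1.06 Å at the start of the path. The computed saddle point has a bond order of 0.41 for N4-H4 at the transition state and an N4-H4 distance of 1.31 Å at the saddle point. The forecast of 1.10 Å for N4-H4 turned out 0.21 Å too short. The potential imitates ωB97M-V in def2-TZVPD. A correction fitted to DFT on like steps lowered the energy of the saddle point by three tenths of a kcal/mol. Zero-point energy is missing from the electronic energies, and a hydrogen moves in this step.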